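`Clc1ccccc1[C:1]1=[CH:8][CH2:9]O[CH2:7]1>>Clc1ccccc1-[c:1]1[cH:8][cH:9]o[cH:7]1.[H][H]`

`C[Si](C)(C)O[C:1]1=[CH:8][CH2:9]O[CH2:7]1>>C[Si](C)(C)O[c:1]1[cH:8][cH:9]o[cH:7]1.[H][H]`

As drawn, from left to right, either reaction is a loss of dihydrogen from a five-membered ring (a 1,4-elimination across the ring).

Same in the 2-chlorophenyl member and the trimethylsiloxy member: the ring, a dihydrofuran with five ring atoms, C1, C8, C9, the ring oxygen and C7. C1 and C8 share the drawn double bond, and the oxygen stands between the methylene carbons C9 and C7. The bond changes are shared too. H9-H7 forms; H9-C9 and C7-H7 break. C9 and C7 each start with two hydrogens and end with one. In the ring, C8-C1 drops to a single bond, while C9-C8 and C1-C7 each rise to a double bond. What differs is the one group on C1. The 2-chlorophenyl member has a benzene ring bonded to C1 through carbon, with chlorine on the ring carbon next to that attachment point. The trimethylsiloxy member has an oxygen on C1, and that oxygen carries a silicon with three methyl groups. None of the three bonds drawn as forming or breaking touches C1; it sits next to C7, and C8 stands between it and C9. Products: a furan with the group still on C1, plus dihydrogen made from H7 and H9.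

The energies at both levels rest on the geometries optimised at B3LYP-D3(BJ)/def2-SVP; a barrier means, for both members, the height above the reactant at its lowest located minimum; every barrier below is an electronic energy in the gas phase; no lower barrier is named where the two lie within 1.0 kcal/mol. At B3LYP-D3(BJ)/def2-SVP the calculation gives 50.4 kcal/mol for the 2-chlorophenyl member and 52.8 kcal/mol for the trimethylsiloxy member; between the two lies a gap of 2.4 kcal/mol, the 2-chlorophenyl member being the lower. At B3LYP-D3(BJ)/def2-TZVP the barrier is 52.2 kcal/mol for the 2-chlorophenyl member and 54.5 kcal/mol for the trimethylsiloxy member: the two lie 2.3 kcal/mol apart, and the 2-chlorophenyl member has the lower barrier. The barriers move by +1.8 kcal/mol for the 2-chlorophenyl member and by +1.7 kcal/mol for the trimethylsiloxy member between B3LYP-D3(BJ)/def2-SVP and B3LYP-D3(BJ)/def2-TZVP; the trimethylsiloxy member's barrier less the 2-chlorophenyl member's makes a gap of +2.4 kcal/mol before the change and of +2.3 kcal/mol after, a move of 0.1 kcal/mol. Taking the counted pairs of the class together, 213 pairs of 178 reactions, the same change of level moves a barrier by 0.9 kcal/mol in the median and a pair's gap by 0.1 kcal/mol, sizes without sign; eight of ten gaps move by 0.2 kcal/mol or less; where the gap is called at B3LYP-D3(BJ)/def2-SVP, in 60 pairs, the order holds at B3LYP-D3(BJ)/def2-TZVP in 56, turns in none and is too close to call in 4; the count takes in this pair too. If a further pair of this class is in question, carry the gap over from B3LYP-D3(BJ)/def2-SVP to B3LYP-D3(BJ)/def2-TZVP unchanged and allow 0.2 kcal/mol, which covers eight cases of ten; a single barrier is another matter: its median move, 0.9 kcal/mol, is at least twice the gap's, 0.1 kcal/mol; these numbers are on the change of level alone, not on how true either level is. The gap of this pair moves by 0.1 kcal/mol, which lies within the 0.2 kcal/mol that covers eight cases of ten; and the order stands: the lower barrier is the 2-chlorophenyl member's at B3LYP-D3(BJ)/def2-SVP and at B3LYP-D3(BJ)/def2-TZVP.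

How often such an estimate holds was counted on some computed cases of the class; for further cases it may hold less often.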